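What catches the eye in `CC[C:1](=[O:9])[CH:10]=[C:3]=[O:7].CO[C:6]#[CH:2]>>CC[c:1]1[o:9][cH:2][c:6](OC)[c:3](=[O:7])[cH:10]1` is the carbon C3, set between two cumulated double bonds. The forecaster thought this carbon strongly electrophilic and the natural point of attack. As drawn, from left to right, this step is a [4+2] cycloaddition of an alpha-oxoketene with an alkyne to a 4H-pyran-4-one. Partner A is `CC[C:1](=[O:9])[CH:10]=[C:3]=[O:7]`, which bears C1, C3, O7, O9 and C10, and partner B is `[CH:2]#[C:6]OC`, which bears C2 and C6.

What can be read off the drawing with certainty? Two new bonds form, O9-C2 and C3-C6. The product has a six-membered ring. The methoxy group stands on C6, and the ethyl group stands on C1. C10-C3 and C3-O7 are the two cumulated double bonds at C3, O9-C1 is the carbonyl bond of partner A, and C2-C6 is the triple bond of partner B. Everything beyond this has to be reasoned or calculated.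

The methoxy group should make the alkyne electron rich and polarise it. The forecaster reasoned that this polarisation should let the C3-C6 contact run ahead of O9-C2, mistaking C6 for the nucleophilic end, which in this alkyne is the terminal carbon C2. It assumed that the carbon-oxygen bond should be the lagging event. The forecaster expected C3-C6 to be short at the transition state and expected O9-C2 to stay long. On the height of the climb, the forecaster reasoned that partner A should be a reactive unit and that partner B should be a good match for it. It reasoned that the cumulene should lose little conjugation on the way up, and that this should keep the barrier down. The bonds should be only partly formed at the saddle point, with the ketene fragment close to linear. The alkyne would be only slightly bent. The forecaster concluded that the transition state should be early.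

All of that rests on a drawing, and a sceptic wants three things settled: how long the two contacts are at the saddle point, where that point stands along the path, and how high it lies. A prior question comes with them: does the path pause anywhere between the two sides? The path runs in one stage.

What, then, do the contacts measure at the top? The optimised saddle point has C3-C6 at 2.16 Å at the transition state. The forecast of 2.20 Å for C3-C6 is 0.04 Å longer than the calculated value and counts as a hit. On the oxygen side, the same structure places O9-C2 at 2.18 Å. The forecast of 2.75 Å for O9-C2 is 0.57 Å longer than the calculated value.

A length says little without its end point. In the finished ring the path ends with O9-C2 at 1.36 Å at the product end of the path and C3-C6 at 1.49 Å.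

How much bonding do those distances carry? That needs a measure of its own: charges are IAO charges and bond orders are Wiberg bond orders in the IAO basis, at B3LYP-D3(BJ)/def2-SVP. The two contacts carry a bond order of 0.28 for C3-C6 at the transition state and a bond order of 0.20 for O9-C2. C3-C6 stands at 28% of its change in bond order, and O9-C2 stands at 18% of its change in bond order. The two forming bonds have made 23% of their change in bond order on average, and the calculation reports a synchronicity of 0.79 at the transition state.

The old framework deserves the same question. Its bonds in partner A show a bond order of 1.46 for C10-C3 at the transition state, a bond order of 1.21 for C1-C10 and a bond order of 1.62 for O9-C1. The remaining two carry a bond order of 2.35 for C2-C6 and a bond order of 1.97 for C3-O7.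

Where does this place the saddle point on the path? The blind forecast that the transition state would be early holds: the saddle point is early.

Does charge cross between the partners on the way there? Partner A has taken up 0.11 e of charge at the transition state, and partner B has given up 0.11 e of charge at the transition state.

That leaves the energy, and an energy means nothing until its terms are fixed: what follows is electronic energy at ωB97M-V/def2-TZVP on geometries from B3LYP-D3(BJ)/def2-SVP in the gas phase wherever nothing else is named, with each barrier counted from the separated molecules. What does it cost to force each partner into its shape at the saddle point, and what comes back from their contact? The 15.3 kcal/mol of electronic energy to distort partner A, the 12.6 kcal/mol of electronic energy to distort partner B and the electronic interaction energy of -10.1 kcal/mol between them add up to the barrier of 17.8 kcal/mol in electronic energy above the separated molecules at B3LYP-D3(BJ)/def2-SVP in the gas phase. The electronic distortion energy of partner A at B3LYP-D3(BJ)/def2-SVP in the gas phase, 15.3 kcal/mol, is larger than that of partner B, 12.6 kcal/mol.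

Does a surrounding medium change the height? For the toluene model, going from the gas phase to the SMD (solvation model based on density) continuum model of toluene at B3LYP-D3(BJ)/def2-SVP, in electronic energy, raises the barrier, counted from the separated molecules, by 1.3 kcal/mol. For the acetonitrile model, going from the gas phase to the SMD (solvation model based on density) continuum model of acetonitrile at B3LYP-D3(BJ)/def2-SVP, in electronic energy, raises the barrier, counted from the separated molecules, by 2.5 kcal/mol.

What does the whole step come to, from one side to the other? Across it the calculation arrives at a -60.1 kcal/mol reaction energy in electronic energy between the separate, relaxed molecules of the two sides at ωB97M-V/def2-TZVP//B3LYP-D3(BJ)/def2-SVP in the gas phase.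

The last question is the height of the saddle point itself, and how much that height depends on the method. Keeping the structures of the saddle point and of the minima on both sides as B3LYP-D3(BJ)/def2-SVP gave them, the barrier in electronic energy above the separated molecules in the gas phase is 17.8 kcal/mol at B3LYP-D3(BJ)/def2-SVP, 27.0 kcal/mol at M06-2X/6-311+G(d,p), 28.1 kcal/mol at M06-2X/def2-TZVP, 26.7 kcal/mol at ωB97X-D/6-311+G(d,p) and 26.3 kcal/mol at ωB97M-V/def2-TZVP. The blind forecast of 11.0 kcal/mol for the barrier in electronic energy above the separated molecules at ωB97M-V/def2-TZVP//B3LYP-D3(BJ)/def2-SVP in the gas phase lies 15.3 kcal/mol under the calculated value.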